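Which bonds have to be made and broken in `CS(=O)(=O)/[CH:9]=[CH:7]/[CH:3]=[CH2:8].CC(=O)OC[CH:5]=[O:1]>>CC(=O)OC[C@@H:5]1[C@H:9](S(C)(=O)=O)[CH:7]=[CH:3][CH2:8][O:1]1`? Two bonds form, C9-C5 and C8-O1. C5-O1 drops to a single bond, C9-C7 and C3-C8 each drop to a single bond, and C7-C3 rises to a double bond. Reading the labels with care: C9 carries the methylsulfonyl group, C5 carries the acetoxymethyl group, and the drawn product holds a ring of six atoms, O1, C5, C9, C7, C3 and C8, with its carbon-carbon double bond at C7-C3. The step drawn here, read from left to right, is a hetero-Diels-Alder reaction of a diene with a heterodienophile.

What has to be known about the path between these two ends? At the saddle point the reacting atoms form a ring of six atoms, and the shape is endo, with the acetoxymethyl group as the reference group. That saddle point and the minima on both sides were optimised at B3LYP-D3(BJ)/def2-SVP in the gas phase, and every other level named here is a single point on those geometries. A sceptic asks two things of any barrier. How far does it differ when the level changes and the structures stay? And how high is it at each level? One convention has to be fixed for both questions: energies are given in electronic energy at B3LYP-D3(BJ)/def2-SVP in the gas phase and a barrier is counted from the separated molecules, unless something else is named.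

Take the differences one level at a time. What comes of the first change? In electronic energy in the gas phase, the change from B3LYP-D3(BJ)/def2-SVP to B3LYP-D3(BJ)/def2-TZVP//B3LYP-D3(BJ)/def2-SVP raises the barrier, counted from the separated molecules, by 8.6 kcal/mol. And of the second? In electronic energy in the gas phase, the change from B3LYP-D3(BJ)/def2-SVP to M06-2X/6-31G(d)//B3LYP-D3(BJ)/def2-SVP raises the barrier, counted from the separated molecules, by 3.8 kcal/mol. A third change is still to be tested. In electronic energy in the gas phase, the change from B3LYP-D3(BJ)/def2-SVP to ωB97M-V/def2-TZVP//B3LYP-D3(BJ)/def2-SVP raises the barrier, counted from the separated molecules, by 9.8 kcal/mol. Two changes remain open. In electronic energy in the gas phase, the change from B3LYP-D3(BJ)/def2-SVP to ωB97X-D/6-311+G(d,p)//B3LYP-D3(BJ)/def2-SVP raises the barrier, counted from the separated molecules, by 10.1 kcal/mol. One is left to ask about. In electronic energy in the gas phase, the change from B3LYP-D3(BJ)/def2-SVP to ωB97X-D/def2-TZVP//B3LYP-D3(BJ)/def2-SVP raises the barrier, counted from the separated molecules, by 12.7 kcal/mol.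

A difference alone leaves the height open, so what stands at each level? Keeping the structures of the saddle point and of the minima on both sides as B3LYP-D3(BJ)/def2-SVP gave them, the barrier in electronic energy above the separated molecules in the gas phase is 10.9 kcal/mol at B3LYP-D3(BJ)/def2-SVP, 19.5 kcal/mol at B3LYP-D3(BJ)/def2-TZVP, 14.7 kcal/mol at M06-2X/6-31G(d), 20.7 kcal/mol at ωB97M-V/def2-TZVP, 21.0 kcal/mol at ωB97X-D/6-311+G(d,p) and 23.6 kcal/mol at ωB97X-D/def2-TZVP.

The barrier covers one part of the path, and the two ends still need an answer: what separates the drawn reactants from the drawn product, level by level? The geometry's own level brings a reaction energy of -33.5 kcal/mol at B3LYP-D3(BJ)/def2-SVP in the gas phase, in electronic energy, between the separate, relaxed molecules of the two sides. In the same order of levels, next comes a reaction energy of -23.2 kcal/mol at B3LYP-D3(BJ)/def2-TZVP//B3LYP-D3(BJ)/def2-SVP in the gas phase, in electronic energy, between the separate, relaxed molecules of the two sides. Behind it stands a reaction energy of -37.5 kcal/mol at M06-2X/6-31G(d)//B3LYP-D3(BJ)/def2-SVP in the gas phase, in electronic energy, between the separate, relaxed molecules of the two sides. The calculation continues with a reaction energy of -30.5 kcal/mol at ωB97M-V/def2-TZVP//B3LYP-D3(BJ)/def2-SVP in the gas phase, in electronic energy, between the separate, relaxed molecules of the two sides. Then there is a reaction energy of -31.4 kcal/mol at ωB97X-D/6-311+G(d,p)//B3LYP-D3(BJ)/def2-SVP in the gas phase, in electronic energy, between the separate, relaxed molecules of the two sides. The sceptic's list closes with a reaction energy of -28.6 kcal/mol at ωB97X-D/def2-TZVP//B3LYP-D3(BJ)/def2-SVP in the gas phase, in electronic energy, between the separate, relaxed molecules of the two sides.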